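Start with the ring in which the bonds change: at the saddle point of `C/[CH:8]=[CH:7]/[CH:9]=[CH:5]/C#N.CN(C)C(=O)[C:2]#[CH:1]>>CN(C)C(=O)[C:2]1=[CH:1][C@@H:5](C#N)[CH:9]=[CH:7][C@H:8]1C`, the reacting atoms C1, C2, C8, C7, C9 and C5 form a ring of six atoms. What can you read off the drawing? In `C/[CH:8]=[CH:7]/[CH:9]=[CH:5]/C#N`, C8 carries the methyl group and C5 carries the cyano group, while in `[CH:1]#[C:2]C(=O)N(C)C`, C2 carries the dimethylamide group and C1 carries a hydrogen. Two bonds form, C8-C2 and C5-C1. C7-C9 rises to a double bond. C8-C7 drops to a single bond, and so does C9-C5. C2-C1, a triple bond on the left, is a double bond on the right.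

As drawn, from left to right, this step is a Diels-Alder reaction with an alkyne as the dienophile. Turning an acyl group about its bond to the alkyne carbon can give more than one saddle point, and only one of them is given here, so its barrier is not shown to be the lowest; a check of eight reactions of amide, aldehyde, trifluoromethyl ketone and diester alkynes (b3lyp-d3bj with def2-svp, up to five starts each) found two to four, the two lowest about the same in height on six, close on two.

Where was the geometry found? The saddle point and the minima on both sides were optimised at B3LYP-D3(BJ)/def2-SVP, and every other level you meet here is a single point on those structures. So you have two questions: how high is this saddle point, and how far does its barrier differ from level to level? The setting, unless another is named: electronic energy, B3LYP-D3(BJ)/def2-SVP, the gas phase, with a barrier measured from the separated molecules.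

Take the shifts before the barriers. Start with the two levels whose names begin as the geometry's own level does. Set against B3LYP-D3(BJ)/def2-SVP, B3LYP-D3(BJ)/6-31G(d)//B3LYP-D3(BJ)/def2-SVP moves the barrier, counted from the separated molecules, by 0.6 kcal/mol: the two values count as about the same; both barriers are in electronic energy in the gas phase. Set against B3LYP-D3(BJ)/def2-SVP, B3LYP-D3(BJ)/def2-TZVP//B3LYP-D3(BJ)/def2-SVP raises the barrier, counted from the separated molecules, by 3.4 kcal/mol; both barriers are in electronic energy in the gas phase.

What if both halves of the name change? Set against B3LYP-D3(BJ)/def2-SVP, M06-2X/6-31G(d)//B3LYP-D3(BJ)/def2-SVP raises the barrier, counted from the separated molecules, by 2.5 kcal/mol; both barriers are in electronic energy in the gas phase.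

Now come the two levels that open with a third name. Set against B3LYP-D3(BJ)/def2-SVP, PBE0-D3(BJ)/def2-SVP//B3LYP-D3(BJ)/def2-SVP lowers the barrier, counted from the separated molecules, by 1.7 kcal/mol; both barriers are in electronic energy in the gas phase. Set against B3LYP-D3(BJ)/def2-SVP, PBE0-D3(BJ)/def2-TZVP//B3LYP-D3(BJ)/def2-SVP moves the barrier, counted from the separated molecules, by 0.8 kcal/mol: the two values count as about the same; both barriers are in electronic energy in the gas phase.

And the barriers themselves? Keep the same order of levels in your head. In the calculation, one set of structures, the saddle point and the minima on both sides as optimised at B3LYP-D3(BJ)/def2-SVP, gives a barrier in electronic energy above the separated molecules in the gas phase of 12.2 kcal/mol at B3LYP-D3(BJ)/def2-SVP, 11.6 kcal/mol at B3LYP-D3(BJ)/6-31G(d), 15.6 kcal/mol at B3LYP-D3(BJ)/def2-TZVP, 14.7 kcal/mol at M06-2X/6-31G(d), 10.5 kcal/mol at PBE0-D3(BJ)/def2-SVP and 13.0 kcal/mol at PBE0-D3(BJ)/def2-TZVP.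

Now the reaction energies, in that order again. The step has a reaction energy of -58.1 kcal/mol at B3LYP-D3(BJ)/def2-SVP in the gas phase, in electronic energy, between the separate, relaxed molecules of the two sides. Beside that stands a reaction energy of -58.2 kcal/mol at B3LYP-D3(BJ)/6-31G(d)//B3LYP-D3(BJ)/def2-SVP in the gas phase, in electronic energy, between the separate, relaxed molecules of the two sides. Next comes a reaction energy of -50.7 kcal/mol at B3LYP-D3(BJ)/def2-TZVP//B3LYP-D3(BJ)/def2-SVP in the gas phase, in electronic energy, between the separate, relaxed molecules of the two sides. Then you have a reaction energy of -61.6 kcal/mol at M06-2X/6-31G(d)//B3LYP-D3(BJ)/def2-SVP in the gas phase, in electronic energy, between the separate, relaxed molecules of the two sides. The next entry is a reaction energy of -67.8 kcal/mol at PBE0-D3(BJ)/def2-SVP//B3LYP-D3(BJ)/def2-SVP in the gas phase, in electronic energy, between the separate, relaxed molecules of the two sides. The final entry is a reaction energy of -61.6 kcal/mol at PBE0-D3(BJ)/def2-TZVP//B3LYP-D3(BJ)/def2-SVP in the gas phase, in electronic energy, between the separate, relaxed molecules of the two sides.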